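Take the step as drawn, and look at the groups on the reacting atoms: `C=[C:9](C)[C:7](=O)O.C[NH:1]N>>C[N:1](N)[C:7](=O)O.C=[CH:9]C`. In this step a carbon-hydrogen bond forms, a carbon-nitrogen bond forms, a carbon-carbon bond breaks and a hydrogen-nitrogen bond breaks; the steps of its class, steps that start from two molecules, taken from a public data set and computed anew, all share this pattern of bonds between the same elements. In the steps of one class the same bonds change and the same ones share an atom; the members have at most 10 non-hydrogen atoms.

What do you have on the left? One partner is methacrylic acid, `C=[C:9](C)[C:7](=O)O`. Its C7 is the carbon of the carboxylic acid group, carrying a carbonyl oxygen and a hydroxyl group. C7 is bonded to C9, an alkene carbon that also bears a methyl group and a doubly bonded methylene end, and you will find no hydrogen on C9 as drawn. The other partner is methylhydrazine, `C[NH:1]N`. Its N1 carries a methyl group, an amino group and one hydrogen, H1.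

Which bonds change? On the nitrogen side, the N1-H1 bond breaks and the N1-C7 bond forms. On the acid side, the C7-C9 bond breaks and the H1-C9 bond forms. Where do these four atoms stand at the saddle point? There N1, H1, C9 and C7 form a ring of four atoms.

And what is new on the right? In `C[N:1](N)[C:7](=O)O`, N1 now bears the carboxylic acid group in place of H1. In propene, `C=[CH:9]C`, C9 now bears the former H1 in place of that group.

Counted from the separated molecules: electronic energies, gas phase, geometries from B3LYP-D3(BJ)/def2-SVP throughout. The barrier of this step: 64.4 kcal/mol at B3LYP/def2-SVP; 57.6 kcal/mol at B3LYP-D3(BJ)/def2-SVP; the move, -6.8 kcal/mol. The class's own record, 90 steps computed alike: a median move of -6.2 kcal/mol, eight of ten from -7.7 kcal/mol to -4.5 kcal/mol: this step lies inside that span. For a next step of this class computed alike, add the class's median to its barrier at B3LYP/def2-SVP and allow 1.7 kcal/mol either way for the barrier at B3LYP-D3(BJ)/def2-SVP: of the steps counted, eight of ten or more bear that out. With nothing added this step's barrier at B3LYP/def2-SVP lies 6.8 kcal/mol from the one at B3LYP-D3(BJ)/def2-SVP; the class's median brings it to 58.2 kcal/mol, which is 0.6 kcal/mol off: within the allowance. This step belongs to the 90 steps counted.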